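`CS[C:2]([O:7][C@H:8](CC=O)[CH2:4]C)=[S:1]`

C2 carries three groups: a doubly bonded S1, a methylthio group and O7. O7 joins C2 to C8, which also bears a hydrogen, a two-carbon side chain ending in an aldehyde group, and C4. Next to C8, C4 carries a methyl group and H4. The step as drawn is `CS[C:2]([O:7][C@H:8](CC=O)[CH2:4]C)=[S:1]>>C/[CH:4]=[CH:8]\CC=O.CS[C:2](=[O:7])[SH:1]`. The step drawn here, read from left to right, is a Chugaev elimination.

In this drawing H4-S1 forms, while H4-C4 and C8-O7 break. C4-C8 rises to a double bond, O7-C2 rises to a double bond, and C2-S1 drops to a single bond. The reacting atoms S1, C2, O7, C8, C4 and H4 form a ring of six atoms at the transition state.

The forecaster reasoned that all these bond changes were coupled in one cyclic event, so the path should run in one stage through a single transition state. The forecaster pictured S1 taking H4 from C4 while C8-O7 stretched. The forecaster reasoned that S1 was a soft, large, basic atom and that H4 was an ordinary secondary alkyl hydrogen, so that its transfer would gain no early advantage. The forecaster thought that the developing carbonyl at C2 would help C8-O7 to break. The forecaster concluded that H4-C4 would break and H4-S1 would form together. The forecaster judged that the transition state would be central, for a step expected to lie close to thermoneutral.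

For what comes next, charges are IAO charges and bond orders are Wiberg bond orders in the IAO basis. For the path, unless something else is named, barriers are counted from the minimum at the reactant end of the path and given in electronic energy, in the gas phase, at B3LYP-D3(BJ)/def2-SVP.

How many stages does the path have? The blind forecast that the path would run in one stage holds: the path runs in one stage. The bonds to watch are H4-S1, H4-C4 and C8-O7. 1% of the way along the stretch of the path in which the bonds change, the electronic energy at B3LYP-D3(BJ)/def2-SVP in the gas phase lies 20.4 kcal/mol above the minimum at the reactant end of the path; H4-S1 measures 2.30 Å (bond order 0.03), H4-C4 measures 1.10 Å (0.90), C8-O7 measures 1.58 Å (0.80).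

Where does the transition state lie? 59% of the stretch of the path in which the bonds change lies before the transition state. The blind forecast that the transition state would be central holds: early or late is judged here by the bond orders: on average the three forming and breaking bonds have come 46% of their way at the transition state (early under 40%, late over 60%), which makes it central; the place on the way, in per cent of the stretch, is a second measure.

In the calculation, the climb to the transition state comes to a 43.2 kcal/mol barrier at ωB97M-V/def2-TZVP//B3LYP-D3(BJ)/def2-SVP in the gas phase, in electronic energy, above the minimum at the reactant end of the path. Beside it stands a 37.2 kcal/mol barrier at B3LYP-D3(BJ)/def2-SVP in the gas phase, in electronic energy, above the minimum at the reactant end of the path. The blind forecast of 33.0 kcal/mol for the barrier in electronic energy above the minimum at the reactant end of the path at B3LYP-D3(BJ)/def2-SVP in the gas phase lies 4.2 kcal/mol under the calculated value.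

Do the bonds change together or one after the other? Along the path H4-S1 lags behind C8-O7, and along the path H4-C4 lags behind C8-O7. On the pair H4-C4 and H4-S1: the blind forecast that the two bonds would change together along the path is left without a verdict here.

The same three bonds, H4-S1, H4-C4 and C8-O7, are the ones to read again. 75% of the way along the stretch of the path in which the bonds change, the electronic energy at B3LYP-D3(BJ)/def2-SVP in the gas phase lies 32.6 kcal/mol above the minimum at the reactant end of the path; H4-S1 measures 1.50 Å (bond order 0.68), H4-C4 measures 1.56 Å (0.24), C8-O7 measures 2.22 Å (0.10). The point at 75% of that stretch is not the path's end: its energy stands 20.6 kcal/mol above the minimum at the product end of the path. The step has a reaction energy of 12.0 kcal/mol at B3LYP-D3(BJ)/def2-SVP in the gas phase, in electronic energy, between the minima at the two ends of the path. At this level and between these minima, the step lies further uphill than the forecaster's guess of close to thermoneutral.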